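`CCOC(=O)[C:1]1=[C:8](C)[N:6](C)[C:2](=[O:7])[C:4]1=[O:10]>>CCOC(=O)[C:1](/[C:8](C)=[N:6]/C)=[C:4]=[O:10].[C-:2]#[O+:7]`

`C[Si](C)(C)[C:1]1=[C:8](C)[N:6](C)[C:2](=[O:7])[C:4]1=O>>C[Si](C)(C)[C:1](/[C:8](C)=[N:6]/C)=[C:4]=O.[C-:2]#[O+:7]`

The pair shown is made of two reactions of a single class: from left to right as drawn, a loss of carbon monoxide from a pyrrole-2,3-dione to an imidoylketene each time.

One swap separates the two drawings: the ethoxycarbonyl member has an ethoxycarbonyl group on C1, and the trimethylsilyl member has a trimethylsilyl group there. Left-hand side, both members: one molecule, a five-membered ring with one nitrogen and two adjacent carbonyl groups. Going round that ring: C1, C8, N6, C2, C4, then back to C1. C8 and N6 each carry a methyl group. Right-hand side, both members: two molecules, the open-chain imidoylketene and carbon monoxide.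

Two bonds are gone: N6-C2 breaks and C2-C4 breaks. That frees C2 and O7 from the ring, and C2-O7 rises to a triple bond. N6-C8 rises to a double bond, which makes the imine. C4-C1 rises to a double bond, which makes the ketene. C1-C8 drops to a single bond. No two atoms that are apart on the left are bonded on the right.

The swapped group stands directly on an atom whose bonds change. On the left, C1 is double-bonded to C8 and single-bonded to C4, the atom that gives up C2. On the right, C1 is double-bonded to C4 and single-bonded to the imine carbon C8. The group is two bonds from C2 through C4, and two bonds from N6 through C8.

In the solvent model no structure is relaxed again: reactants and products stand as optimised in the gas phase; what is compared throughout is the electronic reaction energy at B3LYP-D3(BJ)/def2-SVP; two reaction energies within 1.0 kcal/mol of each other are too close to call; otherwise the more negative one is named as the lower; right-hand side less left-hand side, taken between the separate, relaxed molecules of the two sides: that is either member's reaction energy.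

For the reaction energy in the gas phase the calculation returns 41.7 kcal/mol for the ethoxycarbonyl member and 35.3 kcal/mol for the trimethylsilyl member; the difference comes to 6.4 kcal/mol, and the lower value belongs to the trimethylsilyl member.

In a conductor-like polarizable continuum model of toluene, 45.3 kcal/mol is computed as the reaction energy of the ethoxycarbonyl member, 38.2 kcal/mol as that of the trimethylsilyl member; the difference comes to 7.1 kcal/mol, and the lower value belongs to the trimethylsilyl member.

The difference, the trimethylsilyl member's reaction energy less the ethoxycarbonyl member's, is what a formal exchange would cost or give: the trimethylsilyl member's reaction forwards together with the ethoxycarbonyl member's backwards.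

The shifts from the gas phase to the conductor-like model of toluene are +3.6 kcal/mol (the ethoxycarbonyl member) and +2.9 kcal/mol (the trimethylsilyl member): the difference goes from -6.4 kcal/mol to -7.1 kcal/mol, a change of 0.7 kcal/mol.

For this class the count runs over 202 pairs, which draw on 139 reactions: this change of medium shifts a reaction energy by 2.3 kcal/mol and the difference within a pair by 0.4 kcal/mol, median sizes; in eight pairs out of ten the difference changes by at most 0.8 kcal/mol; a lower member can be named in the gas phase in 150 pairs: in the conductor-like model of toluene the same member is lower in 139, the other in none, and the call is too close in 11; this pair is part of that count.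

For a pair of the class that was not counted, estimate the difference in the conductor-like model of toluene by the one in the gas phase; eight times out of ten the two lie within 0.8 kcal/mol; the lower member stays the lower in 139 of 150 pairs that can be ranked; for a single reaction energy the median shift is 2.3 kcal/mol, two times the difference's 0.4 kcal/mol or more; whether the continuum model is right in itself, these counts do not say.

Held against that rule, this pair's difference changes by 0.7 kcal/mol, within the rule's 0.8 kcal/mol; and the trimethylsilyl member keeps the lower reaction energy from the gas phase to the conductor-like model of toluene.

How often such an estimate holds was counted on some computed cases of the class; for further cases it may hold less often.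

B3LYP-D3(BJ)/def2-SVP puts the gas-phase reaction energies too high: on the same geometries ωB97M-V/def2-TZVP gives +31.4 kcal/mol for the ethoxycarbonyl member and +25.3 kcal/mol for the trimethylsilyl member.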